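Student: The same allyl vinyl ether can rearrange through a boat or through a chair; what separates the two, and how high is each barrier?

Start with the drawn structure, `c1cc(/[CH:2]=[CH:3]/[CH2:4][O:5][CH:7]=[CH2:8])ccn1`. The reacting chain runs from C2 to C8. C2 carries the pyridyl ring and is joined to C3 by a trans double bond. C4 is a methylene group between C3 and the ether oxygen O5. Beyond O5 sits the vinyl unit, C7 and the unsubstituted terminal methylene C8.

Both paths change the same bonds. C8-C2 forms and O5-C4 breaks. C7-O5 rises to a double bond, which gives the aldehyde, and C4-C3 rises to a double bond, which gives the new terminal alkene. C8-C7 drops to a single bond and C3-C2 drops to a single bond. At the transition state the reacting atoms form a ring of six atoms, and the two paths go by the shape of that ring. The boat path leads to `[CH2:4]=[CH:3][C@@H:2]([CH2:8][CH:7]=[O:5])c1ccncc1` and the chair path to `[CH2:4]=[CH:3][C@H:2]([CH2:8][CH:7]=[O:5])c1ccncc1`; these are mirror images, but the configuration drawn at C2, the new stereocentre, is arbitrary, since the reactant is achiral and each path gives both enantiomers.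

What would one say from the structures alone? The forecaster reasoned that the partial bonds would be staggered in a chair ring, with the two three-atom units kept apart. It reasoned that in a boat ring C3 and C7 would eclipse each other and that the two units would come into an unfavourable contact. The forecaster thought that the trans alkene would let the pyridyl group on C2 sit pseudoequatorial in the chair, while it pictured the same group pushed toward the vinyl ether unit in the boat. It judged that the unsubstituted C7 and C8 should add nothing against the chair. The forecaster expected that the chair path would have the lower barrier by a clear margin.

A word on conventions: energies are given in electronic energy at ωB97M-V/def2-TZVP//B3LYP-D3(BJ)/def2-SVP in the gas phase, unless something else is named, and a barrier is counted from the reactant at its lowest located minimum. As to which of the two barriers is which, the blind forecast that the chair path would have the lower barrier holds: the barrier in electronic energy above the reactant at its lowest located minimum at ωB97M-V/def2-TZVP//B3LYP-D3(BJ)/def2-SVP in the gas phase on the boat path, 38.4 kcal/mol, is higher than that on the chair path, 33.9 kcal/mol. On the size of the separation, the blind forecast of 5.0 kcal/mol for the gap by which the chair path would lie below the other, both barriers taken in electronic energy above the reactant at its lowest located minimum at ωB97M-V/def2-TZVP//B3LYP-D3(BJ)/def2-SVP in the gas phase, came out 0.5 kcal/mol too large, which counts as a hit.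

Put as one difference, the barrier in electronic energy above the reactant at its lowest located minimum at ωB97M-V/def2-TZVP//B3LYP-D3(BJ)/def2-SVP in the gas phase of the boat path lies 4.5 kcal/mol above that of the chair path. The verdict of the calculation is that the chair path is favoured over the boat path, of the paths computed. On the product side, the reaction energy in electronic energy between the separate, relaxed molecules of the two sides at ωB97M-V/def2-TZVP//B3LYP-D3(BJ)/def2-SVP in the gas phase on the chair path, -14.2 kcal/mol, and that on the boat path, -14.2 kcal/mol, are about the same.

Now look inside the two saddle points. Here by bond order is meant the Wiberg bond order in the IAO basis, by charge the IAO charge, at B3LYP-D3(BJ)/def2-SVP. As for the place along the path, the transition state is central in both paths. Take the boat ring: at the boat transition state, C8-C2 is less advanced than O5-C4, and O5-C4 has made 64% of its change in bond order at the boat transition state. Turn to the chair ring: O5-C4 is further along than C8-C2 at the chair transition state, and O5-C4 has made 59% of its change in bond order at the chair transition state. The terminal carbon of the vinyl unit carries -0.33 e on C8 at the boat transition state, against -0.31 e on C8 at the chair transition state. For the rest of the ring, the two paths are about the same in the share of its change in bond order that C8-C2 has made, the charge on O5, the charge on C4 and the charge on C2, all at the transition state.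

One thing remains, the barriers at the level of the geometries themselves: the barrier in electronic energy above the reactant at its lowest located minimum at B3LYP-D3(BJ)/def2-SVP in the gas phase on the boat path, 32.0 kcal/mol, is higher than that on the chair path, 28.8 kcal/mol.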